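The question is which bonds change in the step below and what barrier it has. The groups on and next to the reacting atoms can be read from the drawing: `Clc1cccc(C/[CH:8]=[O+:9]/[BH3-:3])c1>>Clc1cccc(C[CH2:8][O:9][BH2:3])c1`. As drawn, from left to right, this step is a hydride shift from boron to carbon in the Lewis adduct of a borane and a carbonyl compound. In the reactant, `[BH3-:3]/[O+:9]=[CH:8]/Cc1cccc(Cl)c1`, B3 carries three hydrogens, H3 among them, and is also bonded to O9. The drawing gives B3 a formal negative charge and O9 a formal positive charge. O9 is joined by a double bond to C8, which bears one hydrogen and a methylene group. That methylene group is attached to a benzene ring with a chlorine atom in the meta position. H3 passes from B3 to C8: the B3-H3 bond breaks and the H3-C8 bond forms. The C8-O9 bond drops to a single bond. The product, `[BH2:3][O:9][CH2:8]Cc1cccc(Cl)c1`, is uncharged as drawn: O9 links a boron atom bearing two hydrogens to C8, which now bears the former H3 and a second hydrogen. As its zero a barrier has the reactant at its lowest located minimum; the barriers told here are electronic energies, all at B3LYP-D3(BJ)/def2-SVP; nothing was optimised in a solvent model: the gas-phase geometries are kept, and the energy in such a model is computed on them as they are. This step has a barrier of 15.6 kcal/mol in the gas phase and one of 17.1 kcal/mol in a conductor-like polarizable continuum model of toluene, a shift of +1.5 kcal/mol with the change of medium. Among the steps counted for the class, 257 in all, the barrier shifts by a median of +1.5 kcal/mol, in eight of ten steps by +1.1 kcal/mol to +1.9 kcal/mol; this step belongs to those counted and lies within that span. Where a further step of this class comes in, the barrier in the gas phase plus 1.5 kcal/mol serves as the estimate of the one in the conductor-like model of toluene, in most cases within 0.4 kcal/mol, the farthest that the span runs from its median; the margin takes up the spread of the shift: how near a continuum model comes to a real solvent is another matter. For the step at hand, 15.6 kcal/mol plus 1.5 kcal/mol gives 17.1 kcal/mol, the very value computed in the conductor-like model of toluene, to the tenth; the barrier in the gas phase, left as it is, lies 1.5 kcal/mol from the value computed in the conductor-like model of toluene.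

How often such an estimate holds was counted on some computed cases of the class; for further cases it may hold less often.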